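Before anything is claimed, what do the drawn structures show? In `O=[C:3]=[CH:7]Cl` the central carbon C3 carries the doubly bonded oxygen and is double-bonded to C7, and C7 carries the chlorine. In `CCOC[CH:5]=[O:6]` the carbonyl carbon C5 carries a hydrogen and a methylene group that leads on to the ether oxygen, and O6 is the carbonyl oxygen. The product `CCOC[C@H:5]1[O:6][C:3](=O)[C@H:7]1Cl` holds a four-membered ring. That ring is closed by two new bonds, C7-C5 and C3-O6. C7-C3 drops to a single bond, and C5-O6 drops to a single bond.

What does the drawing leave open? It says which atoms end up joined; it says nothing on when, or at what cost. What might one predict from the structures alone? The forecaster reasoned that C3 should be strongly electrophilic, and it reasoned, mistakenly, that the chlorine on C7 would pull further density toward C3; the chlorine's inductive pull is toward itself and away from C3. O6 was expected to be the most nucleophilic site available, so the forecaster concluded that the first real bonding contact would join O6 to C3. The forecaster expected C5 to swing round onto C7 only after C3-O6 was substantially developed. The forecaster pictured a path in two stages. The transition state was expected to sit roughly midway between reactants and product. The forecaster also guessed a figure for the barrier, and it expected the chlorine to lower that climb somewhat.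

A sceptic wants four answers: how high the top lies, where on the path it lies, in what sequence the two new bonds arrive, and how many stages the path has. None of these can be settled from a drawing, and two conventions must be fixed before any number means anything. Barriers are counted from the complex of the two partners; unless something else is named they are given in electronic energy, in the gas phase, at B3LYP-D3(BJ)/def2-SVP. The charges are IAO charges and the bond orders are of Wiberg's kind, in the IAO basis.

The thing to inspect near the top is the distance across each new bond and the bond order it carries. At 25% of the stretch of the path in which the bonds change the electronic energy at B3LYP-D3(BJ)/def2-SVP in the gas phase is 19.0 kcal/mol above the complex of the two partners, with C7-C5 at 2.36 Å (bond order 0.24), C3-O6 at 1.80 Å (0.41). Where, then, does the saddle point itself stand? The transition state lies at 26% of the stretch of the path in which the bonds change. The blind forecast that the transition state would be central does not hold: judged by how far the bond changes have come, the transition state is early.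

How high is the climb? The calculation finds a barrier in electronic energy above the complex of the two partners at B3LYP-D3(BJ)/def2-SVP in the gas phase that comes to 19.0 kcal/mol. Beside it stands a barrier in electronic energy above the complex of the two partners at ωB97M-V/def2-TZVP//B3LYP-D3(BJ)/def2-SVP in the gas phase that comes to 21.6 kcal/mol. On the height of the climb, the blind forecast of 27.0 kcal/mol for the barrier in electronic energy above the complex of the two partners at B3LYP-D3(BJ)/def2-SVP in the gas phase lies 8.0 kcal/mol over the calculated value.

The next place to look is the product side of the saddle point, at the same two ring bonds. At 75% of the stretch of the path in which the bonds change the electronic energy at B3LYP-D3(BJ)/def2-SVP in the gas phase is 6.6 kcal/mol below the complex of the two partners, with C7-C5 at 1.66 Å (bond order 0.89), C3-O6 at 1.40 Å (0.95).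

Do the two new bonds change at once, or one after the other? What has to be known is where on the path each of them stands at the midpoint of its own change. C7-C5 reaches half of its change at 38% of the stretch of the path in which the bonds change. C3-O6 reaches half of its change at 31% of that stretch. The blind forecast that C3-O6 would change before C7-C5 along the path has the numbers leaning its way: they put C3-O6 ahead, though not by enough on every measure for a firm call.

And the shape of the path as a whole, how many stages does it have? The forecast that the path would run in two stages does not hold: the path runs in one stage.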